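Notes on one step, drawn with its labels: `COC(=O)[c:4]1o[cH:1][cH:9][cH:8]1.FC(F)C[CH:7]=[O:3]>>COC(=O)[C@@:4]12O[C@@H:1]([CH:9]=[CH:8]1)[O:3][C@@H:7]2CC(F)F`.

The forecaster thought the five-membered ring would be reluctant to give up its stabilization.

As drawn, from left to right, this step is a hetero-Diels-Alder reaction of a diene with a heterodienophile.

Partner A is `COC(=O)[c:4]1[cH:8][cH:9][cH:1]o1`, which bears C1, C4, C8 and C9, and partner B is `[O:3]=[CH:7]CC(F)F`, which bears O3 and C7.

Reading the drawing, two bonds form: C4-C7 and C1-O3. C1 and C4 are the ring carbons next to the ring oxygen, and in the product that oxygen bridges them. C1 ends up bound to both the ring oxygen and O3, while C4 keeps the ester group and gains C7, which carries the difluoroethyl chain. C8-C9 rises to a double bond. C4-C8 and C9-C1 drop to single bonds, and C7-O3 drops to a single bond.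

The forecaster argued that the bridged product would be costly to reach, so the step should be level or uphill in free energy. The forecaster inferred a late transition state, with both forming bonds already short.

Then the barrier. The forecaster reasoned that the ester group on C4 would pull electron density out of the diene. It thought the difluoroethyl group would make the aldehyde carbonyl more electrophilic, so neither partner should be a good donor. The forecaster concluded that such a mismatched pairing would raise the barrier.

Then the two distances. The forecaster reasoned that the carbonyl oxygen would be the nucleophilic end of the aldehyde and that C1 would be the more electrophilic end of the diene. The forecaster judged that a quaternary centre at C4 and a poorer orbital match would keep C4-C7 the longer contact. C1-O3 was expected to be the shorter one.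

On to the calculation. Energies are given in free energy (harmonic, 1 M) at B3LYP-D3(BJ)/def2-TZVP//B3LYP-D3(BJ)/def2-SVP in the gas phase and a barrier is counted from the separated molecules, unless something else is named.

The frontier orbitals are a good place to start. Partner A has the HOMO of partner A at -6.8 eV at B3LYP-D3(BJ)/def2-SVP and the LUMO of partner A at -1.3 eV at B3LYP-D3(BJ)/def2-SVP. Partner B has the HOMO of partner B at -7.3 eV at B3LYP-D3(BJ)/def2-SVP and the LUMO of partner B at -1.1 eV at B3LYP-D3(BJ)/def2-SVP. Which pairing of filled and empty orbital sits closer? The gap from the HOMO of partner A to the LUMO of partner B at B3LYP-D3(BJ)/def2-SVP, 5.6 eV, is smaller than the gap from the HOMO of partner B to the LUMO of partner A at B3LYP-D3(BJ)/def2-SVP, 6.1 eV.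

Now the cost of getting to the saddle point, taken apart into the bending of each molecule and the attraction between the bent molecules. Here the 31.5 kcal/mol of electronic energy to distort partner A, the 21.4 kcal/mol of electronic energy to distort partner B and the electronic interaction energy of -30.3 kcal/mol between them add up to the barrier of 22.6 kcal/mol in electronic energy above the separated molecules at B3LYP-D3(BJ)/def2-SVP in the gas phase.

Moving to free energy, the step has a barrier that comes to 42.8 kcal/mol in free energy (harmonic, 1 M) above the separated molecules at B3LYP-D3(BJ)/def2-TZVP//B3LYP-D3(BJ)/def2-SVP in the gas phase. The blind forecast of 33.0 kcal/mol for the barrier in free energy (harmonic, 1 M) above the separated molecules at B3LYP-D3(BJ)/def2-TZVP//B3LYP-D3(BJ)/def2-SVP in the gas phase proved 9.8 kcal/mol too low.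

For the whole step, the two sides of the drawn equation are separated by a reaction energy of 29.5 kcal/mol in free energy (harmonic, 1 M) between the separate, relaxed molecules of the two sides at B3LYP-D3(BJ)/def2-TZVP//B3LYP-D3(BJ)/def2-SVP in the gas phase.

Next, the geometry. The path here is the exo one, and at the transition state the reacting atoms form a ring of six atoms. The optimised saddle point has a C4-C7 distance of 1.95 Å at the transition state. The forecast of 2.30 Å for C4-C7 proved 0.35 Å too long. For comparison, the same pair of atoms ends at a C4-C7 distance of 1.59 Å at the product end of the path.

The carbon-oxygen contact gets the same treatment, and the structure shows a C1-O3 distance of 1.88 Å at the transition state. The forecast of 2.00 Å for C1-O3 proved 0.12 Å too long, which counts as a hit. Its end point is a C1-O3 distance of 1.44 Å at the product end of the path.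

Distances alone leave open what the electrons are doing, so bond orders come in here. The bond orders are of Wiberg's kind, in the IAO basis and the charges are IAO charges, at B3LYP-D3(BJ)/def2-SVP.

The forming bonds show a bond order of 0.55 for C4-C7 at the transition state and a bond order of 0.45 for C1-O3. Around the old ring the computed structure has a bond order of 1.67 for C8-C9, a bond order of 1.16 for C4-C8 and a bond order of 1.18 for C9-C1. The old carbonyl has a bond order of 1.32 for C7-O3.

Worth noting the charges on the two carbons of the new carbon-carbon bond, each at both points. The path starts from C7 with a charge of 0.27 e at the reactant end of the path and reaches C7 with a charge of 0.13 e at the transition state. The other carbon goes from C4 with a charge of 0.09 e at the reactant end of the path to C4 with a charge of 0.11 e at the transition state.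

Last question: how far along is the saddle point, and what does the path look like? C4-C7 stands at 60% of its change in bond order, and C1-O3 stands at 49% of its change in bond order. The two forming bonds have made 55% of their change in bond order on average. The pair has a synchronicity of 0.90 at the transition state. Along the path the bonds change in one stage. The blind forecast that the transition state would be late does not hold: the transition state is central. For steps much like this one the more reliable ωB97M-V/def2-TZVP puts the reaction energy about 10 kcal/mol lower than B3LYP-D3(BJ)/def2-TZVP does, which would make it about +20 kcal/mol in free energy for this step. For steps much like this one ωB97M-V/def2-TZVP puts the barrier about 4 kcal/mol lower than B3LYP-D3(BJ)/def2-TZVP does.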